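Which bonds change in this step, and how far is its barrier corrected?

Start from the drawing, `C1=N[C@H]2[CH2:6][C@H:2]2[O:7]1>>C1=N[C@@H]([CH3:6])[C-:2]=[O+:7]1`: C2 bears H2 and O7, and next to it stands C6, a methylene group. A carbon-hydrogen bond forms, a carbon-carbon bond breaks, a carbon-hydrogen bond breaks and a carbon-oxygen single bond becomes a double bond: this step and the other members of its class, steps that start from one molecule, taken from two public data sets and computed anew, share this pattern of bonds. For the class it counts which bonds change and which of them share an atom, nothing else in the molecule; no member has more than 10 non-hydrogen atoms.

The reactant holds two rings fused at the bond between C2 and a neighbouring carbon that bears one hydrogen. C6 closes the three-membered ring on that bond. The five-membered ring runs on from C2 through O7 to a carbon with one hydrogen, joined by a double bond to a nitrogen, and that nitrogen is bonded to the neighbouring carbon of the fusion.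

In this step C6-C2 breaks, and the three-membered ring opens with it. C2-H2 breaks too, and H2 is the hydrogen of the new bond C6-H2. C2-O7 rises to a double bond. At the saddle point, three of the four named atoms form a ring, and the other labelled atom lies outside it. The product has a methyl group, C6, on the carbon next to nitrogen in the five-membered ring; C2 now bears no hydrogen and a formal negative charge, and O7 a formal positive charge.

Measured from the minimum at the reactant end of the path, the two barriers share one level, B3LYP-D3(BJ)/def2-SVP in the gas phase, which also gave geometries and harmonic frequencies; in this class one molecule passes through the saddle point. Zero-point energy is what a molecule's vibrations keep at absolute zero; a barrier takes in its change from starting point to saddle point. -3.8 kcal/mol: that is the correction of this step, whose barrier is 60.6 kcal/mol in electronic energy and 56.8 kcal/mol with zero-point energy. The class is counted over 199 steps: their median correction is -4.3 kcal/mol, and four in five of them fall between -5.3 kcal/mol and -3.2 kcal/mol; the step told here lies inside that range. An estimate for a further step of the class: its electronic barrier with 4.3 kcal/mol taken off, give or take 1.1 kcal/mol; at least four counted steps in five bear that out. What the median correction gives here, 56.3 kcal/mol, misses the computed 56.8 kcal/mol by 0.5 kcal/mol: inside the margin.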